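Exam question: what does "the barrier" of this step mean, and which numbers can be quoted for one and the same saddle point?

The ring of atoms in which the bonds change can be read off the reaction as drawn, `[CH:2]#[N+:3][NH-:1].CN(Cc1ccccc1)[C:7]#[N:8]>>CN(Cc1ccccc1)[c:7]1[nH:1][n:3][cH:2][n:8]1`. It holds five atoms: C2, N3 and N1 from one partner, C7 and N8 from the other. Two bonds form, C2-N8 and N1-C7. On the left, N3 carries a formal positive charge and N1 a formal negative charge, and C2-N3 and N8-C7 are both drawn as triple bonds. C2 keeps its hydrogen, N1 keeps its hydrogen, and the amino nitrogen with its methyl and benzyl groups stays on C7. The product ring holds three nitrogens and two carbons.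

The step drawn here, read from left to right, is a 1,3-dipolar cycloaddition of a nitrile imine to a nitrile.

Four questions are open. How high is the barrier? From which point of the path is it counted? What do other levels give on the same structures? Where does the step lead?

Every energy needs a convention: unless something else is named, an energy here is an electronic energy at ωB97M-V/def2-TZVP on geometries from B3LYP-D3(BJ)/def2-SVP in the gas phase, and a barrier is counted from the separated molecules. In the calculation, the step has a barrier in electronic energy above the separated molecules at ωB97M-V/def2-TZVP//B3LYP-D3(BJ)/def2-SVP in the gas phase that comes to 8.2 kcal/mol.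

That count begins with the two molecules apart. The two partners also form a complex, a minimum at the reactant end of the path and a starting point of its own. Counted from there, the same saddle point has a barrier in electronic energy above the complex of the two partners at ωB97M-V/def2-TZVP//B3LYP-D3(BJ)/def2-SVP in the gas phase that comes to 14.6 kcal/mol. The distance between the two starting points can be stated as well: counted from the complex of the two partners the barrier in electronic energy at B3LYP-D3(BJ)/def2-SVP in the gas phase is 8.9 kcal/mol higher than counted from the separated molecules. Keep basis-set superposition in mind: with a double-zeta basis, partners that sit close use each other's basis functions, so the complex and the saddle point both come out a few kcal/mol too low relative to the separated molecules.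

Now the level of theory, with one saddle point and several ways of evaluating its energy. Side by side, the barrier in electronic energy above the separated molecules in the gas phase, always with the saddle point and the minima on both sides as optimised at B3LYP-D3(BJ)/def2-SVP, comes to 3.8 kcal/mol at B3LYP-D3(BJ)/def2-SVP, 9.6 kcal/mol at M06-2X/def2-TZVP, 3.2 kcal/mol at PBE0-D3(BJ)/def2-SVP, 6.5 kcal/mol at PBE0-D3(BJ)/def2-TZVP and 8.2 kcal/mol at ωB97M-V/def2-TZVP. How far does each of the others move the number from the level of the geometries? Set against B3LYP-D3(BJ)/def2-SVP, M06-2X/def2-TZVP//B3LYP-D3(BJ)/def2-SVP raises the barrier, counted from the separated molecules, by 5.8 kcal/mol, both in electronic energy in the gas phase. In a second pairing, set against B3LYP-D3(BJ)/def2-SVP, PBE0-D3(BJ)/def2-TZVP//B3LYP-D3(BJ)/def2-SVP raises the barrier, counted from the separated molecules, by 2.7 kcal/mol, both in electronic energy in the gas phase. In a third, set against B3LYP-D3(BJ)/def2-SVP, PBE0-D3(BJ)/def2-SVP//B3LYP-D3(BJ)/def2-SVP moves the barrier, counted from the separated molecules, by 0.6 kcal/mol, which counts as about the same, both in electronic energy in the gas phase.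

What remains is the far end of the path, the closed ring. The step brings a reaction energy in electronic energy between the minima at the two ends of the path at ωB97M-V/def2-TZVP//B3LYP-D3(BJ)/def2-SVP in the gas phase that comes to -82.6 kcal/mol. The same path shows a reaction energy in electronic energy between the minima at the two ends of the path at B3LYP-D3(BJ)/def2-SVP in the gas phase that comes to -78.0 kcal/mol.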